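Groups at the reacting atoms, as drawn in `CCS[CH:6]=[CH2:4].FC(F)(F)[C:8](=[O:2])[O:5][OH:10]>>CCS[C@@H:6]1[CH2:4][O:10]1.FC(F)(F)[C:8]([OH:2])=[O:5]`: sulfur sits directly on C6, the trifluoromethyl group directly on C8. The step drawn here, read from left to right, is an epoxidation of an alkene by a peracid (the Prilezhaev reaction).

The alkene is `[CH2:4]=[CH:6]SCC`, ethyl vinyl sulfide. C6 carries one hydrogen and the sulfur, and the sulfur holds the ethyl group. C4, the other end of the double bond, is a methylene end with two hydrogens. The peracid is `[O:2]=[C:8]([O:5][OH:10])C(F)(F)F`. Its C8 carries the trifluoromethyl group, a double bond to O2 and a single bond to O5. O5 links to O10, and O10 holds H10, the one hydrogen of this molecule.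

Three bonds form and two break in this step, and three others change order. Note to self: O10 is the atom handed over to the alkene. The O10-O5 bond breaks, and O10 takes up both alkene carbons: C4-O10 is a new bond, and C6-O10 is another. C4-C6 drops to a single bond. H10 changes oxygens as well: the O10-H10 bond breaks and H10-O2 forms. On the peracid side, C8-O2 drops to a single bond and O5-C8 rises to a double bond, so the two oxygens on C8 trade roles.

New in `CCS[C@@H:6]1[CH2:4][O:10]1` is a three-membered ring of two carbons and one oxygen. C6 now bears O10, the sulfur and one hydrogen, and it is drawn as a defined stereocentre; C4 bears O10 and two hydrogens. The other product is the carboxylic acid `O=C(O)C(F)(F)F`.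

Gas phase, electronic energies, barriers from the separated molecules; the geometries come from B3LYP-D3(BJ)/def2-SVP. 2.3 kcal/mol at B3LYP-D3(BJ)/def2-SVP, 3.6 kcal/mol at B3LYP-D3(BJ)/def2-TZVP: this step's barrier moves by +1.3 kcal/mol between the two. Over 149 steps of the class, computed alike, that change has a median of +1.9 kcal/mol; its middle eight tenths run from +0.8 kcal/mol to +3.1 kcal/mol: this step lies inside that span. What to allow for on a next step of this class computed alike: 1.2 kcal/mol around the barrier at B3LYP-D3(BJ)/def2-SVP with the class's median added, as in eight of ten or more of these steps. This step's own sum, 4.2 kcal/mol, misses its barrier at B3LYP-D3(BJ)/def2-TZVP by 0.6 kcal/mol: within the allowance.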